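Start with what hangs on the reacting atoms. In `N#CC[N:6]=[N+:7]=[N-:3]`, N6 carries a methylene group, and that methylene bears a cyano group; N7 comes next in the chain, and N3 stands at its open end. In `O=[N+]([O-])c1cccc(C[C:4]#[CH:1])c1`, C1 is the terminal carbon and carries a hydrogen. C4 carries a methylene group that leads to a benzene ring, and a nitro group sits meta to that methylene on the ring. The whole change as drawn is `N#CC[N:6]=[N+:7]=[N-:3].O=[N+]([O-])c1cccc(C[C:4]#[CH:1])c1>>N#CC[n:6]1[n:7][n:3][c:4](Cc2cccc([N+](=O)[O-])c2)[cH:1]1`. In the product, N6, N7, N3, C4 and C1 make up a five-membered ring. N6-C1 forms and N3-C4 forms, while the cyano and nitro groups stay as drawn. The step drawn here, read from left to right, is a 1,3-dipolar cycloaddition of an azide to an alkyne.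

The saddle point and the minima on both sides were optimised at B3LYP-D3(BJ)/def2-SVP, and the other two levels are single points on those structures. How high is the barrier for these two partners? What does a change of level do to that number? And what is the reaction energy at each level?

For the energies ahead, unless the sentence names something else, read every energy as electronic energy at B3LYP-D3(BJ)/def2-SVP in the gas phase and every barrier as measured from the separated molecules.

Take the two single-point levels in turn. Going from B3LYP-D3(BJ)/def2-SVP to M06-2X/6-31G(d)//B3LYP-D3(BJ)/def2-SVP, in electronic energy in the gas phase, raises the barrier, counted from the separated molecules, by 4.5 kcal/mol. For the second of them, going from B3LYP-D3(BJ)/def2-SVP to ωB97M-V/def2-TZVP//B3LYP-D3(BJ)/def2-SVP, in electronic energy in the gas phase, raises the barrier, counted from the separated molecules, by 6.0 kcal/mol.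

With the shifts in hand, the barriers themselves come next. The level of the geometry puts this cycloaddition behind a 12.9 kcal/mol barrier at B3LYP-D3(BJ)/def2-SVP in the gas phase, in electronic energy, above the separated molecules. The first single point gives a 17.4 kcal/mol barrier at M06-2X/6-31G(d)//B3LYP-D3(BJ)/def2-SVP in the gas phase, in electronic energy, above the separated molecules. The second gives an 18.9 kcal/mol barrier at ωB97M-V/def2-TZVP//B3LYP-D3(BJ)/def2-SVP in the gas phase, in electronic energy, above the separated molecules.

Now the product side, in the same order of levels. The level of the geometry gives a reaction energy of -75.3 kcal/mol at B3LYP-D3(BJ)/def2-SVP in the gas phase, in electronic energy, between the separate, relaxed molecules of the two sides. The first single point comes to a reaction energy of -79.4 kcal/mol at M06-2X/6-31G(d)//B3LYP-D3(BJ)/def2-SVP in the gas phase, in electronic energy, between the separate, relaxed molecules of the two sides. The second comes to a reaction energy of -74.4 kcal/mol at ωB97M-V/def2-TZVP//B3LYP-D3(BJ)/def2-SVP in the gas phase, in electronic energy, between the separate, relaxed molecules of the two sides.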